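I read `F[B-:2](F)([CH2:7][CH:9]=[CH2:6])[N+:1](C1OCCO1)=[CH2:8]>>F[B:2](F)[N:1](C1OCCO1)[CH2:8][CH2:6][CH:9]=[CH2:7]` and start with the bonds: C6-C8 has to form and C7-B2 has to break. As drawn, from left to right, this step is a transfer of the allyl group from boron to the imine carbon within the adduct of an allylborane with an imine, over a ring of six, giving an aminoborane. Now I trace the atoms one by one. C7 is the methylene on boron. C9 is the inner carbon of the alkene and C6 its terminal carbon. C8 is the imine carbon on N1. N1 also carries B2 and the five-membered ring with its two oxygens. That ring stays on N1 from one side of the arrow to the other, and both fluorines stay on B2. The reactant has a formal minus on B2 and a formal plus on N1. The product has neither charge. Next, the bonds that change their drawn order. C9-C7 rises to a double bond. C6-C9 drops to a single bond. N1-C8 drops to a single bond. The reacting atoms C6, C8, N1, B2, C7 and C9 form a ring of six at the transition state, and its shape is a boat.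

So I have the atoms in place. How high is the saddle point? Which kind of energy do I quote? From which starting point do I count?

I fix the ground now: here the level is ωB97M-V/def2-TZVP//B3LYP-D3(BJ)/def2-SVP in the gas phase, energies are told in electronic energy and a barrier is measured from the reactant at its lowest located minimum, save where something else is named. I take the bare electronic energy as my base, and the step has a barrier of 13.9 kcal/mol above the reactant at its lowest located minimum, in electronic energy at ωB97M-V/def2-TZVP//B3LYP-D3(BJ)/def2-SVP in the gas phase. Zero-point energy comes next, and I write down a barrier of 14.2 kcal/mol above the reactant at its lowest located minimum, in electronic energy with zero-point energy at ωB97M-V/def2-TZVP//B3LYP-D3(BJ)/def2-SVP in the gas phase. For enthalpy I note a barrier of 13.3 kcal/mol above the reactant at its lowest located minimum, in enthalpy at ωB97M-V/def2-TZVP//B3LYP-D3(BJ)/def2-SVP in the gas phase. Then free energy, where I note a barrier of 16.2 kcal/mol above the reactant at its lowest located minimum, in free energy (harmonic, 1 atm) at ωB97M-V/def2-TZVP//B3LYP-D3(BJ)/def2-SVP in the gas phase. The treatment of low modes after Grimme gives each vibration an entropy between that of a harmonic oscillator and that of a free rotor, the softer the vibration the closer to the rotor, while zero-point energy and enthalpy stay harmonic. With that treatment the calculation has a barrier of 15.5 kcal/mol above the reactant at its lowest located minimum, in free energy (low modes after Grimme, 1 atm) at ωB97M-V/def2-TZVP//B3LYP-D3(BJ)/def2-SVP in the gas phase.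

Now I change the standard state. The harmonic treatment then has a barrier of 16.2 kcal/mol above the reactant at its lowest located minimum, in free energy (harmonic, 1 M) at ωB97M-V/def2-TZVP//B3LYP-D3(BJ)/def2-SVP in the gas phase. The low-mode treatment has a barrier of 15.5 kcal/mol above the reactant at its lowest located minimum, in free energy (low modes after Grimme, 1 M) at ωB97M-V/def2-TZVP//B3LYP-D3(BJ)/def2-SVP in the gas phase.

On to the starting point. The minimum at the reactant end of the path is a starting point of its own. Counted from there, the step has a barrier of 13.9 kcal/mol above the minimum at the reactant end of the path, in electronic energy at ωB97M-V/def2-TZVP//B3LYP-D3(BJ)/def2-SVP in the gas phase.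

Where does the step lead? The path has a reaction energy of -27.0 kcal/mol between the minima at the two ends of the path, in electronic energy at B3LYP-D3(BJ)/def2-SVP in the gas phase. It also has a reaction energy of -27.7 kcal/mol between the minima at the two ends of the path, in electronic energy at ωB97M-V/def2-TZVP//B3LYP-D3(BJ)/def2-SVP in the gas phase.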